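Two bonds matter in `c1(F)c(-c2nc3c(cc(C#N)c[n:5]3)o2)cc(cc1)NC(=O)c1occc1.c1([CH2:4][Br:3])ccc(cc1)F>>c1cc(NC(c2occc2)=O)cc(c1F)-c1oc2cc(c[n+:5]([CH2:4]c3ccc(cc3)F)c2n1)C#N.[Br-:3]`: N5-C4 forms and C4-Br3 breaks. The step is a substitution of halide by a pyridine-type nitrogen. The substrate is a fused bicyclic heteroarene that carries a cyano group and an aryl ring with a furan amide on it. C4 is the methylene carbon of the fluorobenzyl bromide. In the reactants N5 is a neutral ring nitrogen. In the products N5 bears the fluorobenzyl group through C4 and has a formal positive charge, and Br3 stands alone as bromide, so two neutral molecules have become two ions.

How high is the saddle point between these two sides? Does the figure stay put when electronic energy gives way to free energy? And where does the count begin?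

The first figure belongs to one setting, numbers mean gas-phase electronic energy, counted from the separated molecules, save where noted. Structures and energies come from the neural network potential OrbMol v2. For this step the calculation comes to a 27.9 kcal/mol barrier above the separated molecules, in electronic energy. The path began from a single starting conformer.

Vibrations enter next, and free energy needs a treatment of the soft ones. In the treatment after Grimme, each vibration's entropy lies between that of a harmonic oscillator and that of a free rotor, closer to the rotor the softer the vibration, while zero-point energy and enthalpy stay harmonic. On that footing this step shows a 42.9 kcal/mol barrier above the separate molecules, in free energy (low modes after Grimme, 1 atm and 298 K). Free energy in place of electronic energy raises the barrier measured from the isolated molecules by 15.0 kcal/mol.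

Now the place where the count begins. Two partners offer two choices here. The second choice gives a 35.8 kcal/mol barrier above the complex of both partners, in electronic energy. The electronic barrier is 7.9 kcal/mol higher from the complex of both partners than from the separate molecules. With free energy, the second choice comes to a 37.2 kcal/mol barrier above the complex of both partners, in free energy. The potential was trained to match ωB97M-V with def2-TZVPD.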